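The question: for `C=C[N:8]=[N+:3]=[N-:4].COC(OC)[C:7](C)=[CH2:2]>>C=C[N:8]1[N:3]=[N:4][CH2:2][C@:7]1(C)C(OC)OC`, which bonds change, where along the path does the transition state lie, and how high is the barrier?

Two bonds have to be made, N8-C7 and N4-C2, and the drawing shows none that breaks outright. N8-N3 drops to a single bond. C7-C2 drops to a single bond. N3-N4 is drawn as a double bond on both sides of the arrow.

In `C=C[N:8]=[N+:3]=[N-:4]` the three nitrogens form a chain, N8, N3, N4, with a formal positive charge on N3 and a formal negative charge on N4. N8 also carries the vinyl group, which stands unchanged on the right of the arrow. In `[CH2:2]=[C:7](C)C(OC)OC` the double bond joins C2, a methylene end with two hydrogens, to C7, which carries a methyl group and a dimethoxymethyl group. The two methoxy groups stay as drawn, on the carbon attached to C7. Each end of the nitrogen chain takes one alkene carbon: N8 goes to C7, and N4 goes to C2. The product `C=C[N:8]1[N:3]=[N:4][CH2:2][C@:7]1(C)C(OC)OC` holds a ring of five atoms, N8, N3, N4, C2 and C7, and both formal charges are gone. There, C7 carries N8, C2, the methyl group and the dimethoxymethyl group, while N8 carries the vinyl group, N3 and C7.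

As drawn, from left to right, this step is a 1,3-dipolar cycloaddition of an azide to an alkene.

What remains to be followed is the energy along the path and the distances between the atoms that become bonded. Unless the sentence names something else, read every energy as electronic energy at B3LYP-D3(BJ)/def2-SVP in the gas phase and every barrier as measured from the complex of the two partners. By bond order is meant the Wiberg bond order in the IAO basis, by charge the IAO charge. The two new bonds, N8-C7 and N4-C2, are the ones to read at a point on the climb. Once 26% of the stretch of the path in which the bonds change lies behind, the electronic energy at B3LYP-D3(BJ)/def2-SVP in the gas phase has come to 15.0 kcal/mol above the complex of the two partners; N8-C7 measures 2.34 Å (bond order 0.14), N4-C2 measures 2.34 Å (0.18).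

Where does the transition state lie? The transition state comes at 42% of the stretch of the path in which the bonds change. How far have the two forming bonds come there, by bond order? The two forming bonds have made 33% of their change in bond order at the transition state, on average: by that measure (under 40% early, over 60% late) it is early; where it lies on the way, in per cent of the stretch, is another measure. How high does the transition state stand? The calculation finds a 17.1 kcal/mol barrier above the complex of the two partners, in electronic energy at B3LYP-D3(BJ)/def2-SVP in the gas phase. Beside it stands a 22.8 kcal/mol barrier above the complex of the two partners, in electronic energy at ωB97M-V/def2-TZVP//B3LYP-D3(BJ)/def2-SVP in the gas phase. The path has a single stage.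

What do N8-C7 and N4-C2 measure on the far side of the barrier? Once 99% of the stretch of the path in which the bonds change lies behind, the electronic energy at B3LYP-D3(BJ)/def2-SVP in the gas phase has come to 14.3 kcal/mol below the complex of the two partners; N8-C7 measures 1.63 Å (bond order 0.86), N4-C2 measures 1.50 Å (0.98). From the point at 99% of that stretch the energy has 8.9 kcal/mol yet to fall to the minimum at the product end of the path. The step has a reaction energy of -23.2 kcal/mol between the minima at the two ends of the path, in electronic energy at B3LYP-D3(BJ)/def2-SVP in the gas phase.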